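`C[C@H]1C[N:6]([Si:1](C)(C)C)[C:7]1=[O:2]`

On N6 of `C[C@H]1C[N:6]([Si:1](C)(C)C)[C:7]1=[O:2]` sits a trimethylsilyl group: Si1 bears three methyl groups and has N6 as its fourth neighbour. N6 carries no hydrogen. Its other two neighbours are a methylene group and C7. C7 is a carbonyl carbon, with O2 as the carbonyl oxygen. The third neighbour of C7 is a carbon that bears one methyl group and one hydrogen, and this carbon is a stereocentre. That carbon and the methylene group are bonded to each other.

The molecule is built on a four-membered ring of one nitrogen and three carbons, a beta-lactam. The amide unit lies inside the ring, and the silyl group sits on its nitrogen.

The whole change is drawn as `C[C@H]1C[N:6]([Si:1](C)(C)C)[C:7]1=[O:2]>>C[C@H]1C[N:6]=[C:7]1[O:2][Si:1](C)(C)C`.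

The step drawn here, read from left to right, is a 1,3-shift of a silyl group from nitrogen to oxygen.

Now the account of the step, bond by bond. A new bond, Si1-O2, forms between the silicon and the carbonyl oxygen. Si1-N6 breaks, and the silicon leaves the ring nitrogen. Then N6-C7 rises to a double bond, and C7-O2 drops to a single bond. Two of these four bonds are therefore bonds to silicon, and two lie in the amide unit.

The right-hand side of the reaction is `C[C@H]1C[N:6]=[C:7]1[O:2][Si:1](C)(C)C`. Its ring still has four atoms, and the ring keeps the same sequence of atoms. The carbonyl group is gone. C7 now carries an oxygen substituent, and O2 links C7 to Si1. N6 has two neighbours on this side, C7 and the methylene group, and it bears no substituent outside the ring.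

Si1 has four neighbours on both sides: its three methyl groups and one heteroatom. The methyl groups on silicon stay in place throughout. No bond to the methylene group or to the methyl-bearing carbon forms or breaks, and the stereocentre is drawn with the same configuration on both sides. Reactant and product are isomers, with the same atoms in both.

A bond's progress is the share made of its change in Wiberg bond order from end to end of the path; the energies, electronic, in the gas phase, at B3LYP-D3(BJ)/def2-SVP, count from the minimum at the reactant end of the path. 38.8 kcal/mol is the barrier, +12.4 kcal/mol the reaction energy. The saddle point in numbers: Si1-O2 2.07 Å (bond order 0.37) and Si1-N6 2.15 Å (bond order 0.42). On the mean the two forming and breaking bonds have come 51% of their way at the saddle point; the 46 steps of its class computed alike show a median of 51%, eight of ten between 48% and 55%: this step lies inside that span. Halved at the median of their reaction energies, +9.2 kcal/mol, these steps show a median of 49% at the saddle points of the less uphill half and of 53% in the other half: in this class the bonds have come less far at the saddle points of the less uphill steps; this step is of the more uphill half. Three classes, computed alike and ordered by their median reaction energies, each with that median and, behind it, the median of how far the bonds have come at its saddle points: an epoxidation of an alkene by a peracid (the Prilezhaev reaction), 120 steps: -52.6 kcal/mol, 28%; a 1,3-dipolar cycloaddition of a nitrone to an alkene, 415 steps: -20.9 kcal/mol, 39%; this step's class, 46 steps: +9.2 kcal/mol, 51%.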